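Here is the step on the board: `C[CH:7]([CH3:4])[S@:3](C)=[N:6]C(=O)c1ccncc1>>C[CH:7]=[CH2:4].C[S:3][NH:6]C(=O)c1ccncc1`. Start with the sulfur. S3 carries a methyl group, is joined to C7 and is drawn with a double bond to N6. N6 bears a carbonyl group that leads on to a pyridine ring. C7 holds a hydrogen and two methyl groups, and one of those methyl groups is C4, which carries H4. So you can see what has to change: H4-C4 breaks, H4-N6 forms, C7-S3 breaks, S3-N6 drops to a single bond, and C4-C7 rises to a double bond.

The step drawn here, read from left to right, is a syn elimination of a sulfilimine over five centres, the nitrogen taking the beta hydrogen, giving an alkene and a sulfenamide.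

How high is the saddle point of this step? And how many different numbers can honestly be called its barrier? You need a convention before you can quote any of them: here the level is ωB97M-V/def2-TZVP//B3LYP-D3(BJ)/def2-SVP in the gas phase, energies are told in electronic energy and a barrier is measured from the reactant at its lowest located minimum, save where something else is named. On that footing, the calculation arrives at a barrier that comes to 35.0 kcal/mol above the reactant at its lowest located minimum, in electronic energy at ωB97M-V/def2-TZVP//B3LYP-D3(BJ)/def2-SVP in the gas phase.

Now walk through the kinds of energy, one at a time. Bring in zero-point energy and you have a barrier that comes to 30.8 kcal/mol above the reactant at its lowest located minimum, in electronic energy with zero-point energy at ωB97M-V/def2-TZVP//B3LYP-D3(BJ)/def2-SVP in the gas phase. What about enthalpy? Here you find a barrier that comes to 30.9 kcal/mol above the reactant at its lowest located minimum, in enthalpy at ωB97M-V/def2-TZVP//B3LYP-D3(BJ)/def2-SVP in the gas phase. Free energy is next, with a barrier that comes to 30.0 kcal/mol above the reactant at its lowest located minimum, in free energy (harmonic, 1 atm) at ωB97M-V/def2-TZVP//B3LYP-D3(BJ)/def2-SVP in the gas phase. And if you treat the low modes differently? That version comes out as a barrier that comes to 30.4 kcal/mol above the reactant at its lowest located minimum, in free energy (low modes after Grimme, 1 atm) at ωB97M-V/def2-TZVP//B3LYP-D3(BJ)/def2-SVP in the gas phase.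

One choice remains, the standard state. The standard state of a free energy fixes the concentration at which each dissolved species is counted. Change it and you have a barrier that comes to 30.0 kcal/mol above the reactant at its lowest located minimum, in free energy (harmonic, 1 M) at ωB97M-V/def2-TZVP//B3LYP-D3(BJ)/def2-SVP in the gas phase. With the low modes treated as before, the figure is a barrier that comes to 30.4 kcal/mol above the reactant at its lowest located minimum, in free energy (low modes after Grimme, 1 M) at ωB97M-V/def2-TZVP//B3LYP-D3(BJ)/def2-SVP in the gas phase.

Now keep the structures and change the level. Level after level on the same structures (the saddle point and the minima on both sides, from B3LYP-D3(BJ)/def2-SVP), the barrier in electronic energy above the reactant at its lowest located minimum in the gas phase reads 24.7 kcal/mol at B3LYP-D3(BJ)/def2-SVP, 27.6 kcal/mol at B3LYP-D3(BJ)/6-31G(d), 33.9 kcal/mol at M06-2X/def2-TZVP, 29.2 kcal/mol at ωB97X-D/def2-SVP and 35.0 kcal/mol at ωB97M-V/def2-TZVP. How far does each of these stand from the level of the geometry? Take them in turn. Set against B3LYP-D3(BJ)/def2-SVP, B3LYP-D3(BJ)/6-31G(d)//B3LYP-D3(BJ)/def2-SVP raises the barrier, counted from the reactant at its lowest located minimum, by 2.9 kcal/mol; both barriers are in electronic energy in the gas phase. Next, set against B3LYP-D3(BJ)/def2-SVP, ωB97X-D/def2-SVP//B3LYP-D3(BJ)/def2-SVP raises the barrier, counted from the reactant at its lowest located minimum, by 4.5 kcal/mol; both barriers are in electronic energy in the gas phase. Then, set against B3LYP-D3(BJ)/def2-SVP, M06-2X/def2-TZVP//B3LYP-D3(BJ)/def2-SVP raises the barrier, counted from the reactant at its lowest located minimum, by 9.2 kcal/mol; both barriers are in electronic energy in the gas phase.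

Last comes the medium. Does the barrier stay put once a continuum surrounds the molecule? Begin with the first solvent: going from the gas phase to a conductor-like polarizable continuum model of toluene at B3LYP-D3(BJ)/def2-SVP, in electronic energy, moves the barrier, counted from the reactant at its lowest located minimum, by 0.7 kcal/mol: the two values count as about the same. With its second model, going from the gas phase to the SMD (solvation model based on density) continuum model of toluene at B3LYP-D3(BJ)/def2-SVP, in electronic energy, moves the barrier, counted from the reactant at its lowest located minimum, by 0.1 kcal/mol: the two values count as about the same. Now the other solvent: going from the gas phase to a conductor-like polarizable continuum model of acetonitrile at B3LYP-D3(BJ)/def2-SVP, in electronic energy, raises the barrier, counted from the reactant at its lowest located minimum, by 1.3 kcal/mol. With its second model, going from the gas phase to the SMD (solvation model based on density) continuum model of acetonitrile at B3LYP-D3(BJ)/def2-SVP, in electronic energy, raises the barrier, counted from the reactant at its lowest located minimum, by 1.1 kcal/mol.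

Where does the step lead? The step has a -0.2 kcal/mol reaction energy between the minima at the two ends of the path, in electronic energy at ωB97M-V/def2-TZVP//B3LYP-D3(BJ)/def2-SVP in the gas phase. The path shows a -5.4 kcal/mol reaction energy between the minima at the two ends of the path, in electronic energy at B3LYP-D3(BJ)/def2-SVP in the gas phase.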